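In `C=C(N)[C:2](N)([C-:1]=[NH2+:5])[CH3:8]>>C=C(N)/[C:2](N)=[C:1](\[NH2:5])[CH3:8]`, the bond to make is C8-C1 and the bond to break is C8-C2. The class of this step gathers steps that start from one molecule, drawn from a public data set and recomputed alike, in each of which, as here, a carbon-carbon bond forms, a carbon-carbon bond breaks, a carbon-carbon single bond becomes a double bond and a carbon-nitrogen double bond becomes a single bond. Membership goes by the changing bonds and by which of them share an atom, not by what else the molecule bears; the largest member has 10 non-hydrogen atoms. Reading the starting material as a synthetic chemist, I take C2 as the centre of the drawing. It bears no hydrogen and has four neighbours: an amino group, the methyl carbon C8, C1, and a vinyl carbon that carries a second amino group and ends in a methylene. C1 is the odd atom here. It bears no hydrogen, is bonded to C2 and N5 alone, and carries a formal negative charge. N5, double-bonded to it, bears two hydrogens and a formal positive charge. The methyl group is what travels: C8 leaves C2 and ends up on C1 within this one step. C1, C2 and C8 form a three-membered ring at the saddle point, with N5 outside it. C1-N5 drops to a single bond and C1-C2 rises to a double bond. The product is a neutral open-chain diene whose new C1-C2 double bond has the methyl group and the amino group N5 on C1, and an amino group and the aminovinyl group on C2.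

The geometries come from B3LYP-D3(BJ)/def2-SVP; the barriers, electronic energies in the gas phase, count from the minimum at the reactant end of the path. Between B3LYP-D3(BJ)/def2-SVP and ωB97M-V/def2-TZVP this step's barrier moves by +1.6 kcal/mol: from 38.3 kcal/mol to 39.9 kcal/mol. Eight of ten of the 137 steps of its class computed alike show a move between +1.8 kcal/mol and +5.4 kcal/mol, with a median of +3.5 kcal/mol: this step lies under the lower end of that span. For a next step of this class computed alike, add the class's median to its barrier at B3LYP-D3(BJ)/def2-SVP and allow 1.9 kcal/mol either way for the barrier at ωB97M-V/def2-TZVP: the sum lay that near in eight of ten or more of the steps counted. If nothing is added, this step's barrier at B3LYP-D3(BJ)/def2-SVP is 1.6 kcal/mol off the one at ωB97M-V/def2-TZVP; adding the median gives 41.8 kcal/mol and leaves 1.9 kcal/mol: within the allowance; on this step the median added makes the miss larger, not smaller; the allowance is the greater distance from the median to an end of the span, so a step past the end nearer the median may still lie within it. This step is one of the 137 steps counted.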